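`CC[C:4]#[N+:8][CH2-:5].C1COC([C:7]#[N:2])O1`

What does an ethyl group in place of hydrogen on C4 do to the step that joins a carbon-nitrogen-carbon chain to a cyano group? The ethyl member starts from `[CH2-][N+]#CCC` and `N#CC1OCCO1` and is drawn as `CC[C:4]#[N+:8][CH2-:5].C1COC([C:7]#[N:2])O1>>CC[C:4]1=[N:8][CH2:5][N:2]=[C:7]1C1OCCO1`. The hydrogen member starts from `C#[N+][CH2-]` and the same partner and is drawn as `[CH:4]#[N+:8][CH2-:5].C1COC([C:7]#[N:2])O1>>C1COC([C:7]2=[N:2][CH2:5][N:8]=[CH:4]2)O1`. In both members C4-C7 forms and C5-N2 forms, and each product holds a new five-membered ring. The ring with two oxygen atoms on C7 is the same in both members. The group that varies sits directly on C4, an atom that gains a bond. C5, at the other end of the chain through N8, carries the same substituents in both members and gains the second new bond. This raises three questions. How high is the barrier for each member? Does the group leave its mark at the new bond on its own atom, or at the bond forming at the opposite end? And what charge sits on C4 at the saddle point?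

Energies come next, and what follows is electronic energy at ωB97M-V/def2-TZVP on geometries from B3LYP-D3(BJ)/def2-SVP in the gas phase wherever nothing else is named, with each barrier counted from the separated molecules. In the calculation, from the hydrogen member to the ethyl member the barrier in electronic energy above the separated molecules at ωB97M-V/def2-TZVP//B3LYP-D3(BJ)/def2-SVP in the gas phase goes down by 2.1 kcal/mol, from 5.1 kcal/mol to 3.0 kcal/mol.

The two saddle points can now be set side by side. Here bond orders are Wiberg bond orders in the IAO basis and charges are IAO charges, at B3LYP-D3(BJ)/def2-SVP. As for the position along the path, the transition state is early in both members. Start with C4-C7, the new bond at the atom that carries the group. The optimised structure of the hydrogen member has lengths of 2.17 Å for C4-C7 and 2.48 Å for C5-N2 at the transition state of the hydrogen member, and that of the ethyl member has lengths of 2.18 Å for C4-C7 and 2.57 Å for C5-N2 at the transition state of the ethyl member. Across the reacting atoms of the cyano group and the new bond on C4, the two members are about the same in the C4-C7 distance, the charge on C7 and the charge on N2, all at the transition state. What of C5-N2, at the end opposite the group? The computed structures give a clear answer: C5-N2 at the transition state of the hydrogen member, 2.48 Å, is shorter than that bond at the transition state of the ethyl member, 2.57 Å.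

Charge is the next thing to compare, on the atom that bears the group: the charge on C4 at the transition state of the hydrogen member, -0.12 e, is more negative than that at the transition state of the ethyl member, 0.04 e. At the other end of the chain, the hydrogen member has -0.16 e on C5 at the transition state of the hydrogen member, and the ethyl member has -0.18 e on C5 at the transition state of the ethyl member.

The step ends at the ring products, and there the reaction energy in electronic energy between the separate, relaxed molecules of the two sides at ωB97M-V/def2-TZVP//B3LYP-D3(BJ)/def2-SVP in the gas phase for the hydrogen member, -67.7 kcal/mol, is higher than that for the ethyl member, -70.8 kcal/mol. The same comparison of barriers is available from the method of the geometries, and the barrier in electronic energy above the separated molecules at B3LYP-D3(BJ)/def2-SVP in the gas phase for the ethyl member, -0.6 kcal/mol, is lower than that for the hydrogen member, 2.4 kcal/mol.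

How does the barrier go with the C5-N2 distance at the transition state?

In this pair the lower barrier in electronic energy above the separated molecules at ωB97M-V/def2-TZVP//B3LYP-D3(BJ)/def2-SVP in the gas phase goes with the longer C5-N2 distance at the transition state.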